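Let us start with what is drawn. The reactant `C[C:2](/[N:3]=[CH:6]\N)=[CH:5]\O` is an open chain of four reacting atoms: C5, C2, N3 and C6. C5 at one end carries a hydroxy group, C6 at the other end carries an amino group, and C2 in the middle carries a methyl group. The product `C[C:2]1=[N:3][CH:6](N)[CH:5]1O` is a ring of four atoms. C5-C6 forms, and that closes the ring. C2-C5 drops to a single bond. C2-N3 rises to a double bond. C6-N3 drops to a single bond. The hydroxy and amino groups end up on the two saturated ring carbons.

What would one say from the drawings alone? The forecaster reasoned that the ends of the chain join while the double bonds shift, and it expected a pure ring closure in a single concerted stage. The forecaster judged that closing such a chain to a small ring would cost energy overall, and it reasoned that this would push the transition state toward the product side. On the height, the forecaster thought that a closure of this kind should be intrinsically demanding, and it expected the groups at the two ends to take something off the climb.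

Now we walk the path, and we need conventions. On the energies, energies are given in electronic energy at B3LYP-D3(BJ)/def2-SVP in the gas phase, unless something else is named, and a barrier is counted from the minimum at the reactant end of the path. For the bonds, by bond order is meant the Wiberg bond order in the IAO basis.

We keep our eyes on the two chain ends, C5 and C6, where the bond changes set in. 1% into the stretch of the path in which the bonds change, the electronic energy at B3LYP-D3(BJ)/def2-SVP in the gas phase stands at 23.8 kcal/mol above the minimum at the reactant end of the path; C5-C6 is 2.51 Å long (bond order 0.09).

Next we ask how high the path goes. For the top the calculation gives a barrier of 47.3 kcal/mol in electronic energy above the minimum at the reactant end of the path at B3LYP-D3(BJ)/def2-SVP in the gas phase. With the second functional on the same geometries it gives a barrier of 45.3 kcal/mol in electronic energy above the minimum at the reactant end of the path at ωB97M-V/def2-TZVP//B3LYP-D3(BJ)/def2-SVP in the gas phase. On the height, then, the blind forecast of 38.0 kcal/mol for the barrier in electronic energy above the minimum at the reactant end of the path at B3LYP-D3(BJ)/def2-SVP in the gas phase came out 9.3 kcal/mol too low.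

Where along the bond changes does that top sit? By the calculation, the transition state comes at 49% of the stretch of the path in which the bonds change. As for the position, the blind forecast that the transition state would be late does not hold: judged by how far the bond changes have come, the transition state is central.

Now we look at the ring bond again, close to the product end of the stretch. 96% into the stretch of the path in which the bonds change, the electronic energy at B3LYP-D3(BJ)/def2-SVP in the gas phase stands at 26.1 kcal/mol above the minimum at the reactant end of the path; C5-C6 is 1.69 Å long (bond order 0.88).

What remains is the shape of the whole path: the blind forecast that the path would run in one stage holds: the path has a single stage.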